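The forecaster had the drawn structures in front of it, the list of bonds that change, the shape asked for and the method. It had no energy, no distance and no bond order from the calculation. The starting material is `F/[CH:5]=[CH:2]/[O:4][CH2:3][CH:9]=[CH2:1]`, an ether in which O4 links an allyl group to a vinyl group that carries fluorine on C5. The product is `F[C@H:5]([CH2:1][CH:9]=[CH2:3])[CH:2]=[O:4]`, an aldehyde with the fluorine on the carbon next to the carbonyl group. Read off the drawings, O4-C3 breaks and C5-C1 forms. C2-O4 rises to a double bond, C3-C9 rises to a double bond, C5-C2 drops to a single bond, and C9-C1 drops to a single bond. The reacting atoms form a ring of six atoms at the saddle point, and the shape studied is the boat.

The forecaster reasoned that the step would pay back energy by trading the ether linkage and one alkene for a carbonyl group and a carbon-carbon single bond. It still expected a real cost for holding six atoms in a cycle with two partial bonds. The forecaster thought the boat would eclipse the partial bonds and would therefore cost extra. The forecaster argued that fluorine would pull electron density from C5, and that this should slow the bond formation there somewhat. It also thought that fluorine's liking for a saturated carbon would give part of that penalty back. From this balance the forecaster guessed its barrier. For the geometry, the forecaster pictured a stretched cyclic array, in which the forming carbon-carbon contact should still be long and the ether bond should already be pulled out. It assumed that both partial bonds would stand about midway in bond order, so that the saddle point should be central.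

Now to what the calculation has for the same questions, beginning with the geometry. The ether bond starts with an O4-C3 distance of 1.42 Å at the reactant end of the path. In the optimised saddle point the same bond shows an O4-C3 distance of 1.99 Å at the transition state. On this breaking bond, the forecast of 1.98 Å for O4-C3 is 0.01 Å shorter than the calculated value and counts as a hit. The other end of the ring is the carbon-carbon contact, and there the structure has a C5-C1 distance of 2.46 Å. The forecast of 2.30 Å for C5-C1 is 0.16 Å shorter than the calculated value. Once the bond is made, the path ends with a C5-C1 distance of 1.53 Å at the product end of the path.

How far has each bond come at that point? A word on definitions is needed here: bond orders are Wiberg bond orders in the IAO basis and charges are IAO charges, at B3LYP-D3(BJ)/def2-SVP. The computed structure has O4-C3 with a bond order of 0.38 at the transition state and C5-C1 with a bond order of 0.26. Put as progress, O4-C3 has made 60% of its change in bond order, while C5-C1 has made 26% of its change in bond order. The forming C5-C1 bond is thus less far along than the forecaster's guess of about midway. For the pair, the two forming and breaking bonds have made 43% of their change in bond order on average. As to where the saddle point lies between the two ends, the blind forecast that the transition state would be central holds: the transition state is central.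

That leaves the height of the climb. For the energies, the level is ωB97M-V/def2-TZVP//B3LYP-D3(BJ)/def2-SVP in the gas phase and the energies are given in free energy (harmonic, 1 atm), unless something else is named; a barrier is counted from the minimum at the reactant end of the path. The rearrangement comes with a reaction energy of -22.9 kcal/mol in free energy (harmonic, 1 atm) between the minima at the two ends of the path at ωB97M-V/def2-TZVP//B3LYP-D3(BJ)/def2-SVP in the gas phase. Through the boat the calculation finds a barrier in free energy (harmonic, 1 atm) above the minimum at the reactant end of the path at ωB97M-V/def2-TZVP//B3LYP-D3(BJ)/def2-SVP in the gas phase that comes to 33.5 kcal/mol. Concerning that number, the blind forecast of 34.0 kcal/mol for the barrier in free energy (harmonic, 1 atm) above the minimum at the reactant end of the path at ωB97M-V/def2-TZVP//B3LYP-D3(BJ)/def2-SVP in the gas phase lies 0.5 kcal/mol over the calculated value and counts as a hit.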